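Which bonds have to be made and which broken on the way through `[CH:5]#[N+:6][CH2-:9].Brc1ccc(C[C:7]#[CH:2])cc1>>Brc1ccc(C[C:7]2=[CH:2][CH2:9][N:6]=[CH:5]2)cc1`? As drawn, from left to right, this step is a 1,3-dipolar cycloaddition of a nitrile ylide to an alkyne. You make two bonds, C5-C7 and C9-C2, and you break none. What is the ylide `[CH:5]#[N+:6][CH2-:9]`? It is a chain of three atoms: C5 carries one hydrogen and a triple bond to N6, N6 carries the formal positive charge, and C9, a methylene end bonded to N6, carries the formal negative charge. And the alkyne `[CH:2]#[C:7]Cc1ccc(Br)cc1`? It is terminal: C2 carries one hydrogen, and C7 carries a methylene group that links it to a benzene ring, with bromine para to that methylene. Now follow the labels into the product `Brc1ccc(C[C:7]2=[CH:2][CH2:9][N:6]=[CH:5]2)cc1`. C5-C7 joins one end of the ylide to the substituted alkyne carbon, and C9-C2 joins the other end to the terminal alkyne carbon. The product, drawn free of formal charges, has a five-membered ring of C5, N6, C9, C2 and C7. C7-C2, triple in the alkyne, is a double bond in the product, and the triple bond of the ylide is a double bond there too. One level serves throughout, B3LYP-D3(BJ)/def2-SVP, and the energies are electronic; the zero of every barrier is the separated molecules; no structure was relaxed in a solvent model: each such model acts on the gas-phase geometries as they are. This step has a barrier of 5.6 kcal/mol in the gas phase and one of 8.3 kcal/mol in a conductor-like polarizable continuum model of acetonitrile, a shift of +2.7 kcal/mol with the change of medium. Looking at all 305 counted steps of this class, eight of ten shifts lie from +1.1 kcal/mol to +2.6 kcal/mol, around a median of +1.8 kcal/mol; this step, itself counted, lies above that span. Where a further step of this class comes in, the class's rule gives that step's barrier in the conductor-like model of acetonitrile as the one in the gas phase plus 1.8 kcal/mol, plus or minus 0.8 kcal/mol, the farthest that the span runs from its median; the margin is on the shift alone, not on how true the continuum model is. Taking this step as the case, 5.6 kcal/mol plus 1.8 kcal/mol is 7.4 kcal/mol, while the conductor-like model of acetonitrile gives 8.3 kcal/mol, and that leaves 0.9 kcal/mol, outside the margin; the barrier in the gas phase, left as it is, lies 2.7 kcal/mol from the value computed in the conductor-like model of acetonitrile.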